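The forecaster could see two drawn structures, the reactant `[H]/N=C\C(O)/C(C)=N\[H]` and the product `[H]/N=C\N/C(C)=C/O`, together with the list of bonds that change. No energy, no distance and no bond order from the calculation was available to it.

What do the structures themselves say? In the labelled form, `[H]/N=[CH:6]\[CH:7](O)/[C:1](C)=[N:4]\[H]>>[H]/N=[CH:6]\[NH:4]/[C:1](C)=[CH:7]/O`, C7 is the carbon that bears the hydroxyl group, and it is bonded to both C6 and C1. C1 carries a methyl group and is double bonded to N4. C6 is the carbon of the other imine group. On the way to the product C7-C6 breaks and N4-C6 forms. In the same step C1-C7 rises to a double bond and N4-C1 drops to a single bond. The reacting atoms C6, C7, C1 and N4 close a ring of four atoms at the transition state.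

How high did the forecaster think the climb would be? The forecaster pictured C6 sliding from one end of the three-atom unit to the other. It reasoned that bridging two atoms separated by a single centre forces a tight four-membered arrangement, which should be costly. The forecaster thought that the double bond at the migrating carbon, the hydroxyl group and the lone pair on nitrogen would each ease the passage somewhat. The barrier was therefore expected to fall below that of the harshest all-carbon shifts of this kind.

What lengths did it foresee? Both changing bonds were expected to be long at the saddle point and stretched to a like extent. The forecaster reasoned that the bond to nitrogen should be the shorter of the two, since it thought the nitrogen end the more nucleophilic partner and the product side the more stable one, though this second reason mistakenly runs the Hammond postulate backwards: a more stable product points to an earlier saddle point and a longer forming bond.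

Where on the path would the transition state lie? The forecaster concluded that a bridged, roughly symmetric arrangement should place it in the middle.

Now the geometry of the calculation. The bond to be broken starts from a C7-C6 distance of 1.53 Å at the reactant end of the path, and the bond to be made ends at an N4-C6 distance of 1.39 Å at the product end of the path. Between these ends, the saddle point shows 2.03 Å for N4-C6 and 2.22 Å for C7-C6 at the transition state.

How far has each bond changed there? For what comes next, bond orders are Wiberg bond orders in the IAO basis and charges are IAO charges, at B3LYP-D3(BJ)/def2-SVP. The calculation gives an N4-C6 bond order of 0.31 at the transition state and a C7-C6 bond order of 0.22. Within the three-atom unit it gives a C1-C7 bond order of 1.23 and an N4-C1 bond order of 1.17. Counted as progress, N4-C6 has covered 26% of the way to its product bond order, while C7-C6 has covered 78% of the way to its product bond order. As for the sequence, along the path N4-C6 lags behind C7-C6, and the path runs in one stage. Over both bonds, on average the two forming and breaking bonds stand at 52% of their change in bond order at the transition state.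

Where does the charge sit meanwhile? On the migrating carbon the calculation gives a charge of 0.02 e on C6 at the reactant end of the path and a charge of 0.12 e on C6 at the transition state. On the nitrogen that receives it the calculation gives a charge of -0.42 e on N4 at the reactant end of the path and a charge of -0.53 e on N4 at the transition state.

What does the passage cost? A word on convention: energies are given in electronic energy at ωB97M-V/def2-TZVP//B3LYP-D3(BJ)/def2-SVP in the gas phase, unless something else is named, and a barrier is counted from the minimum at the reactant end of the path. The calculation gives a barrier of 76.2 kcal/mol in electronic energy above the minimum at the reactant end of the path at ωB97M-V/def2-TZVP//B3LYP-D3(BJ)/def2-SVP in the gas phase. Across the whole step it gives a reaction energy of -1.8 kcal/mol in electronic energy between the minima at the two ends of the path at ωB97M-V/def2-TZVP//B3LYP-D3(BJ)/def2-SVP in the gas phase.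

The verdicts come item by item. On the new bond: the blind forecast of 1.95 Å for N4-C6 at the transition state came out 0.08 Å too short, which counts as a hit. On the breaking bond: the forecast of 2.10 Å for C7-C6 came out 0.12 Å too short, which counts as a hit. On the place of the saddle point along the path: the blind forecast that the transition state would be central holds: the transition state is central. On the height of the climb: the blind forecast of 48.0 kcal/mol for the barrier in electronic energy above the minimum at the reactant end of the path at ωB97M-V/def2-TZVP//B3LYP-D3(BJ)/def2-SVP in the gas phase came out 28.2 kcal/mol too low.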